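`C/[C:1](C1OCCO1)=[S+:2]\[O-:9].CC(=O)[C:8]#[CH:7]`

Let us draw this on the board and take our time. We begin with the ring of atoms in which the bonds change: C1, S2, O9, C8 and C7, five atoms, closed by two new links. Here is the reaction as drawn, with those atoms labelled: `C/[C:1](C1OCCO1)=[S+:2]\[O-:9].CC(=O)[C:8]#[CH:7]>>CC(=O)[C:8]1=[CH:7][C@:1](C)(C2OCCO2)[S:2][O:9]1`. As drawn, from left to right, this step is a 1,3-dipolar cycloaddition of a sulfine (a thiocarbonyl oxide) to an alkyne.

Take the left partner, `C/[C:1](=[S+:2]\[O-:9])C1OCCO1`. C1 carries a methyl group and a five-membered ring holding two oxygens, attached through the carbon that stands between those oxygens. C1 is double-bonded to S2, which bears a formal positive charge, and S2 is bonded to O9, which bears a formal negative charge. The three atoms C1, S2 and O9 make a chain with the charged sulfur in the middle. The right partner is `[CH:7]#[C:8]C(C)=O`. C7 and C8 are joined by a triple bond, C7 carries a hydrogen, and C8 carries the acetyl group.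

Now read the other side of the arrow, `CC(=O)[C:8]1=[CH:7][C@:1](C)(C2OCCO2)[S:2][O:9]1`. C1 is bonded to C7 and O9 is bonded to C8, so C1-C7 forms and O9-C8 forms. C1-S2 drops to a single bond. C7-C8 is drawn as a double bond inside the new five-membered ring, with sulfur and oxygen as neighbours in that ring. The formal charges on S2 and O9 are gone from the drawing. C7 keeps its hydrogen, C8 keeps the acetyl group, and the ring with two oxygens is untouched.

That leaves some questions on the board. Where along the path does the transition state lie? How high does it stand? And do C1-C7 and O9-C8 change together, or one after the other?

We need two conventions for the answers. The bond orders are of Wiberg's kind, in the IAO basis. Energies are given in electronic energy at B3LYP-D3(BJ)/def2-SVP in the gas phase, unless something else is named, and a barrier is counted from the complex of the two partners.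

We put the two gaps on the board, C1 to C7 and O9 to C8, and read them at a place near the start. 3% into the stretch of the path in which the bonds change, the electronic energy at B3LYP-D3(BJ)/def2-SVP in the gas phase stands at 11.9 kcal/mol above the complex of the two partners; C1-C7 is 2.54 Å long (bond order 0.08), O9-C8 is 2.60 Å long (0.05).

Where, then, is the top of the climb? The transition state comes at 35% of the stretch of the path in which the bonds change. Judged by how far the bond changes have come, the transition state is early. How high is that saddle point? The calculation finds a 20.4 kcal/mol barrier in electronic energy above the complex of the two partners at B3LYP-D3(BJ)/def2-SVP in the gas phase. Beside it we write a 27.6 kcal/mol barrier in electronic energy above the complex of the two partners at ωB97M-V/def2-TZVP//B3LYP-D3(BJ)/def2-SVP in the gas phase. And at the saddle point itself, which of the two new bonds has come further? At the transition state, C1-C7 is further along than O9-C8.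

Now we follow each bond on its own along the whole stretch. Do they move as a pair, or does one move alone? Along the path C1-C7 changes before O9-C8. We mark two places on the line: C1-C7 is half changed at 40% of the stretch of the path in which the bonds change, and O9-C8 is half changed at 62% of that stretch. Does the path stop anywhere on the way, at a structure of its own? The path has a single stage.

Then we turn to the same two distances once more, at the close of the stretch, with the five atoms of the ring in view. 98% into the stretch of the path in which the bonds change, the electronic energy at B3LYP-D3(BJ)/def2-SVP in the gas phase stands at 31.3 kcal/mol below the complex of the two partners; C1-C7 is 1.55 Å long (bond order 0.97), O9-C8 is 1.45 Å long (0.97). At 98% of that stretch the path is not yet at its end: the energy there lies 24.8 kcal/mol above the minimum at the product end of the path. The calculation gives a reaction energy in electronic energy between the minima at the two ends of the path at B3LYP-D3(BJ)/def2-SVP in the gas phase that comes to -56.1 kcal/mol. A basis as small as def2-SVP describes oxidised sulfur poorly. With the geometries unchanged, a better level, ωB97M-V/def2-TZVP, gives this step a reaction energy of -48.0 kcal/mol.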